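Both drawings show a four-membered ring with one oxygen in it and two methyl groups on one ring carbon. Here is the propanoyl member, `CCC(=O)[C:8]1=[CH:3][O:5][C:1]1(C)C>>CCC(=O)[C:8]([CH:3]=[O:5])=[C:1](C)C`, and here is the phenyl member, `C[C:1]1(C)[O:5][CH:3]=[C:8]1c1ccccc1>>C[C:1](C)=[C:8](c1ccccc1)[CH:3]=[O:5]`.

What sits where? You can read it straight off the labels. C1 carries the two methyl groups in both members, and C3 carries a hydrogen. O5 links C3 to C1. C8 carries the group that varies: a propanoyl group in one member, a phenyl group in the other.

Which bond breaks? O5-C1 breaks, and the ring opens. In the same step, C8-C1 rises to a double bond, C3-C8 drops to a single bond and O5-C3 rises to a double bond. Now place the varied group relative to all this. C8 stands next to C1, one end of the breaking bond, and C8 is also an atom whose own ring bonds change order as drawn.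

That leaves you with two open questions. What does swapping the group on C8 do to the barrier? And what do you find at each transition state?

Take the energies now: what follows is electronic energy at ωB97M-V/def2-TZVP on geometries from B3LYP-D3(BJ)/def2-SVP in the gas phase wherever nothing else is named, with each barrier counted from the reactant at its lowest located minimum. How high is each barrier? In the calculation, going from the propanoyl member to the phenyl member raises the barrier in electronic energy above the reactant at its lowest located minimum at ωB97M-V/def2-TZVP//B3LYP-D3(BJ)/def2-SVP in the gas phase by 4.7 kcal/mol, from 23.5 kcal/mol to 28.2 kcal/mol. For the same comparison from the geometry optimisation, the barrier in electronic energy above the reactant at its lowest located minimum at B3LYP-D3(BJ)/def2-SVP in the gas phase for the propanoyl member, 19.7 kcal/mol, is lower than that for the phenyl member, 24.5 kcal/mol.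

Now turn to the transition states, and you need one convention for that: bond orders are Wiberg bond orders in the IAO basis and charges are IAO charges, at B3LYP-D3(BJ)/def2-SVP. Where does each one stand on its path? Here, the transition state of the propanoyl member is late, and the transition state of the phenyl member is central.

Begin with the one bond that breaks, the bond whose end C1 stands beside the varied group. How long is O5-C1 at the saddle point? The optimised structures answer directly: O5-C1 at the transition state of the propanoyl member, 2.13 Å, is longer than that bond at the transition state of the phenyl member, 2.08 Å.

Then look at the two atoms of that bond, one at a time. What charge sits on O5? Computed for both members, the charge on O5 at the transition state of the propanoyl member, -0.45 e, and that at the transition state of the phenyl member, -0.46 e, are about the same. And what about C1, the atom next to C8? For this atom, the charge on C1 at the transition state of the phenyl member, 0.27 e, is more negative than that at the transition state of the propanoyl member, 0.31 e.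

Where does the step end? In each product the four-membered ring is gone, and you can draw a double bond from C3 to O5 and another from C8 to C1. For the two ends of the path, the reaction energy in electronic energy between the reactant and the product, each at its lowest located minimum at ωB97M-V/def2-TZVP//B3LYP-D3(BJ)/def2-SVP in the gas phase for the propanoyl member, -12.9 kcal/mol, is higher than that for the phenyl member, -16.7 kcal/mol.

How does the charge on C1 go with the barrier in this pair?

In this pair the lower barrier in electronic energy above the reactant at its lowest located minimum at ωB97M-V/def2-TZVP//B3LYP-D3(BJ)/def2-SVP in the gas phase goes with the more positive charge on C1 at the transition state.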